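Bonds to make, read off `C/[N+:9]([CH2-:3])=[CH:1]/c1ccccc1.CC(=O)[C:2]#[CH:5]>>CC(=O)[C:2]1=[CH:5][C@@H:1](c2ccccc2)[N:9](C)[CH2:3]1`: C1-C5 and C3-C2, both new carbon-carbon single bonds. The step drawn here, read from left to right, is a 1,3-dipolar cycloaddition of an azomethine ylide to an alkyne. On the left stand two separate molecules. The ylide is an open chain of three atoms, C1, N9 and C3, with the formal positive charge on N9 and the formal negative charge on C3. N9 also carries a methyl group. C1 is double-bonded to N9 and carries a phenyl group and one hydrogen, while C3 is a methylene end with two hydrogens. The partner is a small ketone with an alkyne at one end: C2 and C5 share a triple bond, C2 carries the acetyl group, and C5 is the terminal carbon with one hydrogen. On the right stands one molecule, a neutral five-membered ring made of N9, C1, C5, C2 and C3. Neither starting molecule loses an atom, and no bond is drawn as breaking outright. What is gone is the multiple bonding: C1-N9 drops to a single bond, and C5-C2, a triple bond on the left, stands as a double bond in the ring. In the product, C1 is a stereocentre, drawn as one configuration, and bears the phenyl group and one hydrogen. C2 bears the acetyl group, which places the ketone carbonyl directly on a carbon of the ring double bond. N9 is a neutral amine nitrogen bearing the methyl group. The two levels differ in how the energy is computed, not in the structures: the geometries are those of B3LYP-D3(BJ)/def2-SVP; reaction energies are differences between the separate, relaxed molecules of the two sides; all energies are electronic energies in the gas phase. For this step the calculation gives a reaction energy of -79.6 kcal/mol at B3LYP/def2-SVP and of -87.1 kcal/mol at B3LYP-D3(BJ)/def2-SVP; that is a shift of -7.5 kcal/mol. In this class, with 482 steps counted, the median shift is -7.4 kcal/mol, with eight of ten between -9.2 kcal/mol and -6.0 kcal/mol; among those counted, this step lies inside that span. On a further step of the class, take 7.4 kcal/mol off the value at B3LYP/def2-SVP, and the result estimates that step's reaction energy at B3LYP-D3(BJ)/def2-SVP, give or take 1.8 kcal/mol, as far as that span reaches from the median; such a margin covers the move from one level to the other and says nothing of the error left at the second. Worked on this step, -79.6 kcal/mol less 7.4 kcal/mol makes -87.0 kcal/mol; the calculation at B3LYP-D3(BJ)/def2-SVP has -87.1 kcal/mol, 0.1 kcal/mol away, inside the margin.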